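`[H]/N=[CH:5]/[O:9]/[CH:4]=[CH:3]/C`

C5 is an imine carbon: it bears one hydrogen, is doubly bonded to a nitrogen that carries a hydrogen of its own, and is singly bonded to O9. O9 links C5 to the alkene carbon C4, which bears one hydrogen, and the other alkene carbon, C3, bears one hydrogen and the methyl group. The reaction as drawn is `[H]/N=[CH:5]/[O:9]/[CH:4]=[CH:3]/C>>[H]/N=[CH:5]/[CH:3](C)[CH:4]=[O:9]`. The steps of one class all share one pattern of changing bonds between the same elements; in this step a carbon-carbon bond forms, a carbon-oxygen bond breaks, a carbon-oxygen single bond becomes a double bond and a carbon-carbon double bond becomes a single bond; the members are steps that start from one molecule, taken from a public data set and computed anew. In the steps of one class the same bonds change and the same ones share an atom; the members have at most 10 non-hydrogen atoms. The reactant is an open chain in which O9 bridges the imine carbon and a propenyl unit, and the two carbons that become bonded, C5 and C3, stand at the two ends of the reacting stretch of the chain. The new bond C5-C3 joins the imine carbon to the methyl-bearing alkene carbon, and C5-O9 breaks. C4-O9 rises to a double bond, and C4-C3 drops to a single bond. At the saddle point the reacting atoms C5, O9, C4 and C3 form a ring of four atoms. The product is an aldehyde with C4 as its carbonyl carbon, and C3 is a saturated carbon bearing the methyl group, one hydrogen, C4 and C5. Both barriers are electronic energies in the gas phase, counted from the minimum at the reactant end of the path, on geometries from B3LYP-D3(BJ)/def2-SVP. From B3LYP/def2-SVP to B3LYP-D3(BJ)/def2-SVP this step's barrier goes from 60.8 kcal/mol to 60.0 kcal/mol: by -0.8 kcal/mol. For that change the class's median is -0.6 kcal/mol over 82 steps computed alike; eight of ten lie between -1.8 kcal/mol and -0.1 kcal/mol; this step lies inside that span. The class's median move, -0.6 kcal/mol, is smaller than the allowance, so it is the allowance that counts; what carries over to a next step computed alike is the barrier at B3LYP/def2-SVP plus the class's median, with an allowance of 1.2 kcal/mol, as an estimate of the barrier at B3LYP-D3(BJ)/def2-SVP: it held in eight of ten or more of these steps. Taken as it is, this step's barrier at B3LYP/def2-SVP misses the one at B3LYP-D3(BJ)/def2-SVP by 0.8 kcal/mol; with the median added the sum reads 60.2 kcal/mol and misses by 0.2 kcal/mol: within the allowance. This step is itself among the 82 steps counted.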